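`[CoH:4]<-1(<-[P:6](C)(C)C)(<-[CH:5](CNC(C2(N(C(c3cnccc3)=O)C3CC3)CCCCC2)=O)=[CH2:3]1)(<-[C-]#[O+])<-[C-:1]#[O+]`

The organic partner is an allyl amide, held side-on on Co4 through its alkene C5-C3, and the far end of the amide carries a cyclohexane ring that also bears an N-cyclopropyl pyridine amide. `[CoH:4]<-1(<-[P:6](C)(C)C)(<-[CH:5](CNC(C2(N(C(c3cnccc3)=O)C3CC3)CCCCC2)=O)=[CH2:3]1)(<-[C-]#[O+])<-[C-:1]#[O+]>>[Co:4]([CH2:3][CH2:5]CNC(C1(N(C2CC2)C(c2cccnc2)=O)CCCCC1)=O)(<-[C-:1]#[O+])(<-[C-]#[O+])<-[P:6](C)(C)C`. In the starting complex Co4 carries trimethylphosphine and two carbon monoxide ligands, and H4 is bonded to the same metal. The drawing shows an insertion of an alkene into a cobalt-hydrogen bond that gives the linear alkyl. C5-H4 forms while Co4-H4 and Co4-C5 turn into an agostic contact. In the end form C3 is bonded to Co4, and the chain runs from C3 through C5 to the amide, with both carbon monoxide ligands and the phosphine still on the metal. Energies and coordinates were obtained with the neural network potential OrbMol v2; OrbMol v2 aims to copy ωB97M-V/def2-TZVPD, and a small network trained at this level on similar steps corrected energies and geometries alike. The drawing leaves several matters open. Which electronic state and which set of forms enter the step? The complex was computed as a singlet at all three points. One arrangement of the ligands was computed, and no other reactive group of the molecule was examined. Where does the phosphine stand on the metal? On Co4, P6 starts beside H4, and at the end it still stands beside H4, and in the first minimum Co4-P6 is 2.16 Å, at the transition state 2.21 Å, in the second minimum 2.23 Å. How is the alkene held against the hydride? The alkene starts turned across the bond from Co4 to H4 and has not fully lined up at the saddle point, and C5-C3 measures 1.40 Å at the saddle, against 1.39 Å in the first minimum and 1.49 Å in the second minimum. How far has H4 travelled at the saddle point? At the saddle point C5-H4 is 1.63 Å, in the second minimum 1.18 Å, and at the transition state Co4-H4 measures 1.50 Å; it is 1.47 Å in the first minimum and 1.70 Å in the second minimum. Does the metal let go of C5 and H4 at the end? In the first minimum Co4-C5 is 2.07 Å, at the saddle point 2.13 Å, in the second minimum 2.19 Å, and at the end H4 and C5 are held by Co4 in an agostic contact, which the drawing does not show. At the transition state Co4-C3 is 2.07 Å, in the second minimum 1.96 Å, and Co4-C1 passes from 1.81 Å through 1.76 Å at the transition state to 1.75 Å. Gas-phase electronic energy is meant, measured from the starting form. This step has a barrier of 9.1 kcal/mol. A single starting conformer underlies the barrier. The step ends 1.3 kcal/mol above its start, with 7.8 kcal/mol for the reverse step on the same profile. The electronic energies contain no zero-point energy, while a hydrogen moves in this step. The remaining steps of the cycle were left out. The calculation did not choose which carbon ends on cobalt; the drawing set it.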